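Student: How far does the barrier of this step differ from one level of theory to another?

Tutor: Let us begin with the drawing and go through it group by group. On the left of `C/[N:7]=[C:8](\c1ccc(Br)cc1)[O:4][C:9](C)=O>>C[N:7]([C:8](c1ccc(Br)cc1)=[O:4])[C:9](C)=O`, N7 carries a methyl group and is double-bonded to C8. C8 also carries a para-bromophenyl ring and O4, and O4 is bonded on to C9, the carbonyl carbon of an acetyl group. On the right, N7 carries the methyl group, C8 and C9, and O4 stands on C8 as a carbonyl oxygen. The para-bromophenyl ring stays on C8, and C9 keeps its methyl group and its carbonyl oxygen.

The step drawn here, read from left to right, is a Mumm rearrangement.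

Reading across the arrow, N7-C9 forms and O4-C9 breaks. C8-O4 rises to a double bond, and C8-N7 drops to a single bond.

The saddle point of this step and the minima on both sides were optimised at B3LYP-D3(BJ)/def2-SVP. Every other level is a single point on those geometries. What does each of these levels do to the barrier, and how high is the barrier at each one? We take the shifts first and then the barriers, and one convention comes ahead of both: barriers are counted from the reactant at its lowest located minimum; unless something else is named they are given in electronic energy, in the gas phase, at B3LYP-D3(BJ)/def2-SVP.

Now the shifts. With the basis set of the geometry's own level kept, going from B3LYP-D3(BJ)/def2-SVP to B3LYP/def2-SVP//B3LYP-D3(BJ)/def2-SVP, in electronic energy in the gas phase, moves the barrier, counted from the reactant at its lowest located minimum, by 0.4 kcal/mol, which counts as about the same. With a change of basis set, going from B3LYP-D3(BJ)/def2-SVP to B3LYP/6-31G(d)//B3LYP-D3(BJ)/def2-SVP, in electronic energy in the gas phase, moves the barrier, counted from the reactant at its lowest located minimum, by 0.3 kcal/mol, which counts as about the same (this shift includes the effect of dropping the dispersion correction). With functional and basis set both changed, going from B3LYP-D3(BJ)/def2-SVP to ωB97X-D/def2-TZVP//B3LYP-D3(BJ)/def2-SVP, in electronic energy in the gas phase, raises the barrier, counted from the reactant at its lowest located minimum, by 2.2 kcal/mol.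

So how high is the barrier itself? For the passage of C9 from O4 to N7, the geometry's own level has a barrier of 17.3 kcal/mol in electronic energy above the reactant at its lowest located minimum at B3LYP-D3(BJ)/def2-SVP in the gas phase. The first single point yields a barrier of 16.9 kcal/mol in electronic energy above the reactant at its lowest located minimum at B3LYP/def2-SVP//B3LYP-D3(BJ)/def2-SVP in the gas phase. Next in the order comes a barrier of 17.6 kcal/mol in electronic energy above the reactant at its lowest located minimum at B3LYP/6-31G(d)//B3LYP-D3(BJ)/def2-SVP in the gas phase. The calculation ends the series with a barrier of 19.5 kcal/mol in electronic energy above the reactant at its lowest located minimum at ωB97X-D/def2-TZVP//B3LYP-D3(BJ)/def2-SVP in the gas phase.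

And the two ends of the step, how far apart do they lie at each level? Taking the levels in the order used for the barriers, we begin with a -18.8 kcal/mol reaction energy in electronic energy between the separate, relaxed molecules of the two sides at B3LYP-D3(BJ)/def2-SVP in the gas phase. Next stands a -17.7 kcal/mol reaction energy in electronic energy between the separate, relaxed molecules of the two sides at B3LYP/def2-SVP//B3LYP-D3(BJ)/def2-SVP in the gas phase. Then comes a -15.9 kcal/mol reaction energy in electronic energy between the separate, relaxed molecules of the two sides at B3LYP/6-31G(d)//B3LYP-D3(BJ)/def2-SVP in the gas phase. For the final level in the series there is a -16.9 kcal/mol reaction energy in electronic energy between the separate, relaxed molecules of the two sides at ωB97X-D/def2-TZVP//B3LYP-D3(BJ)/def2-SVP in the gas phase.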